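The question asks what the step `CC[C@H:6](C(C)C)[C:2](=O)[CH:9]=[N+:1]=[N-:7]>>CC[C@H:6](C(C)C)[CH:9]=[C:2]=O.[N:1]#[N:7]` does to its bonds and how high its barrier is.

One bond has to be made and two have to be broken: C6-C9 forms, C6-C2 breaks and C9-N1 breaks. Two further bonds change order: C2-C9 rises to a double bond and N1-N7 rises to a triple bond.

Start from the reactant, `CC[C@H:6](C(C)C)[C:2](=O)[CH:9]=[N+:1]=[N-:7]`. C2 is a carbonyl carbon with three neighbours: the oxygen, C6 and C9. C6 is a stereocentre carrying a hydrogen, an ethyl group and an isopropyl group, and it is bonded to C2. C9 carries one hydrogen and the diazo unit, in which N1 bears the formal positive charge and N7 the formal negative charge.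

The product side holds two species. In `CC[C@H:6](C(C)C)[CH:9]=[C:2]=O` C6 is bonded to C9, and no bond to C6 remains at C2. C2 stands between C9 and the oxygen, with a double bond to each, and this is the ketene unit. The second species, `[N:1]#[N:7]`, is dinitrogen: N1 and N7 leave C9 as one molecule joined by a triple bond.

Read from the drawing, the alkyl group headed by C6 changes its carbon: it stands on C2 in the reactant and on C9 in the product. C9 thus trades N1 for C6 as a neighbour and keeps its hydrogen. The oxygen stays on C2 on both sides of the arrow. The ethyl and isopropyl groups stay on C6, and the configuration drawn at C6 is the same on both sides. In the reactant the chain runs C6, C2, C9; in the product it runs C6, C9, C2.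

No structure was relaxed in a solvent: each number there rests on single points at the gas-phase geometries and is set against the gas phase; energies are electronic, at B3LYP-D3(BJ)/def2-SVP, the barrier counted from the minimum at the reactant end of the path; 0.5 kcal/mol or less counts as about the same. For this step the calculation gives a barrier of 41.7 kcal/mol in the gas phase. In acetonitrile the conductor-like model lowers the barrier by 0.4 kcal/mol and SMD lowers it by 0.1 kcal/mol: both count as about the same as in the gas phase. In toluene the conductor-like model lowers the barrier by 0.2 kcal/mol and SMD raises it by 0.6 kcal/mol: the first counts as about the same as in the gas phase. In the conductor-like model the barrier comes out about the same in acetonitrile and in toluene: 0.2 kcal/mol apart. Charges are IAO charges.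

The labelled atoms are, as drawn, the carbonyl carbon C2, the stereocentre C6, the diazo carbon C9 and the two nitrogens N1 and N7; at them C6-C9 forms, C6-C2 breaks, C9-N1 breaks, C2-C9 rises to a double bond and N1-N7 rises to a triple bond. The labelled atoms bear 0.38 e less charge, whatever its sign, at the transition state than at the reactant end of the path. Of every 100 steps computed alike whose labelled atoms bear over 0.10 e less charge, signs aside, at the transition state, acetonitrile in the conductor-like model lowers the barrier in 31, leaves it about the same in 37 and raises it in 32: this step is one of the 37 with about the same barrier; in SMD acetonitrile leaves this step's barrier about the same. B3LYP-D3(BJ)/def2-SVP puts this step's gas-phase barrier too high: on the same geometries ωB97M-V/def2-TZVP gives 33.6 kcal/mol.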